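Look at what sits on the reacting atoms in `C[C:7]#[C:6]C.C[BH:1]C>>C/[C:7](=[CH:6]\C)[B:1](C)C`: you see one methyl group on each of the alkyne carbons C6 and C7, and two methyl groups plus the hydrogen H1 on the boron B1. The step drawn here, read from left to right, is a hydroboration of an alkyne by a free monomeric borane, boron and hydrogen adding to one side over four centres. What are the molecules? On the left you have an alkyne, with C6 and C7 joined by a triple bond, and dimethylborane. On the right stands one molecule, an alkenylborane. Which bonds are new? C7-B1 forms, and C6-H1 forms. Which bond is gone? B1-H1 breaks, and H1 passes from B1 to C6. C7-C6, a triple bond on the left, is a double bond on the right. What do the reacting atoms carry on the product side? C7 bears its methyl group and B1, C6 bears its methyl group and the former H1, and B1 has three carbons on it and no hydrogen. One set of geometries, optimised at B3LYP-D3(BJ)/def2-SVP, serves both levels; all energies are electronic energies in the gas phase; each reaction energy is taken between the separate, relaxed molecules of the two sides. At B3LYP-D3(BJ)/def2-SVP this step's reaction energy is -47.2 kcal/mol; at ωB97M-V/def2-TZVP it is -44.5 kcal/mol, a shift of +2.7 kcal/mol. For this class (104 counted steps), the median shift is +3.6 kcal/mol, with eight of ten between +2.8 kcal/mol and +4.4 kcal/mol; among those counted, this step lies under that span. As to a further step of the class, the estimate of the reaction energy at ωB97M-V/def2-TZVP is the value at B3LYP-D3(BJ)/def2-SVP plus 3.6 kcal/mol, usually to within 0.8 kcal/mol, that span's farthest reach from its median; the margin tells how well the one level can stand in for the other in this class, not how accurate either is. This step by the rule: -47.2 kcal/mol plus 3.6 kcal/mol comes to -43.6 kcal/mol; the value computed at ωB97M-V/def2-TZVP is -44.5 kcal/mol; the difference, 0.9 kcal/mol, is outside the margin.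

How often such an estimate holds was counted on some computed cases of the class; for further cases it may hold less often.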